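Bonds to make and break in `CCOC(=O)c1cn[c:8]([N:6]=[N+:7]=[N-:5])[n:4]c1>>CCOC(=O)c1cn[c:8]2[n:6][n:7][n:5][n:4]2c1`: N4-N5 forms, and as drawn that is the one new bond, with no bond drawn as broken. As drawn, from left to right, this step is an azide-tetrazole ring closure.

Reading the drawing: the azide chain stands on C8 through N6, with N7 in the middle and N5 at its end. N4 is a nitrogen of the six-membered ring and is bonded to C8. Once N5 bonds to N4, the atoms C8, N6, N7, N5 and N4 lie in one ring. The product therefore carries a five-membered ring of four nitrogens and one carbon, fused to the six-membered ring. C8-N6 and N7-N5 are present on both sides. The ethyl ester group stays as drawn.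

Where the structures come from: the saddle point and the minima on both sides were optimised at B3LYP-D3(BJ)/def2-SVP in gas phase. Every other level here is a single point on those geometries, so the structures stay put and the energy method changes. What does each switch of level do to the barrier? How high is the barrier at each level? And what is the reaction energy at each one?

Convention for these notes: barriers are counted from the reactant at its lowest located minimum; unless something else is named they are given in electronic energy, in the gas phase, at B3LYP-D3(BJ)/def2-SVP.

Shifts come before barriers. Start with B3LYP-D3(BJ)/6-31G(d), which keeps the functional name of the geometry's level and has another basis set. On those geometries, in electronic energy in the gas phase, the change from B3LYP-D3(BJ)/def2-SVP to B3LYP-D3(BJ)/6-31G(d)//B3LYP-D3(BJ)/def2-SVP lowers the barrier, counted from the reactant at its lowest located minimum, by 2.8 kcal/mol. Next is a different functional, M06-2X/6-311+G(d,p). Here, in electronic energy in the gas phase, the change from B3LYP-D3(BJ)/def2-SVP to M06-2X/6-311+G(d,p)//B3LYP-D3(BJ)/def2-SVP raises the barrier, counted from the reactant at its lowest located minimum, by 1.9 kcal/mol. Then that functional name again with another basis set, M06-2X/def2-TZVP. With this single point, in electronic energy in the gas phase, the change from B3LYP-D3(BJ)/def2-SVP to M06-2X/def2-TZVP//B3LYP-D3(BJ)/def2-SVP raises the barrier, counted from the reactant at its lowest located minimum, by 2.9 kcal/mol.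

Now the barriers themselves, in the same order, starting from home base. The geometry's own level gives a barrier in electronic energy above the reactant at its lowest located minimum at B3LYP-D3(BJ)/def2-SVP in the gas phase that comes to 24.8 kcal/mol. The basis-set swap leaves a barrier in electronic energy above the reactant at its lowest located minimum at B3LYP-D3(BJ)/6-31G(d)//B3LYP-D3(BJ)/def2-SVP in the gas phase that comes to 21.9 kcal/mol. The single point with the other functional comes out as a barrier in electronic energy above the reactant at its lowest located minimum at M06-2X/6-311+G(d,p)//B3LYP-D3(BJ)/def2-SVP in the gas phase that comes to 26.7 kcal/mol. Closing the row, the calculation has a barrier in electronic energy above the reactant at its lowest located minimum at M06-2X/def2-TZVP//B3LYP-D3(BJ)/def2-SVP in the gas phase that comes to 27.7 kcal/mol.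

Then the two ends of the step, product against reactant, in the same order again. The geometry's own level has a reaction energy of 6.8 kcal/mol in electronic energy between the separate, relaxed molecules of the two sides at B3LYP-D3(BJ)/def2-SVP in the gas phase. The basis-set swap has a reaction energy of 3.6 kcal/mol in electronic energy between the separate, relaxed molecules of the two sides at B3LYP-D3(BJ)/6-31G(d)//B3LYP-D3(BJ)/def2-SVP in the gas phase. The remaining two single points carry a reaction energy of 3.6 kcal/mol in electronic energy between the separate, relaxed molecules of the two sides at M06-2X/6-311+G(d,p)//B3LYP-D3(BJ)/def2-SVP in the gas phase and a reaction energy of 3.9 kcal/mol in electronic energy between the separate, relaxed molecules of the two sides at M06-2X/def2-TZVP//B3LYP-D3(BJ)/def2-SVP in the gas phase.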